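`Fc1cccc([C:6]#[N+:7][S-:9])c1.CC(C)(C)[C:3]#[CH:8]`

A meta-fluorophenyl group sits on C6, a tert-butyl group sits on C3, and C8 carries a hydrogen atom, while N7 and S9 carry no substituent. The reaction as drawn is `Fc1cccc([C:6]#[N+:7][S-:9])c1.CC(C)(C)[C:3]#[CH:8]>>CC(C)(C)[c:3]1[s:9][n:7][c:6](-c2cccc(F)c2)[cH:8]1`.

One molecule, `Fc1cccc([C:6]#[N+:7][S-:9])c1`, is a three-atom chain: C6 is triply bonded to N7, and N7 is singly bonded to the terminal S9. As drawn, N7 bears a formal positive charge and S9 a formal negative charge, so the molecule as a whole is neutral. C6 is attached directly to the benzene ring, whose fluorine stands meta to that point of attachment; the ring has no other substituent. The other molecule, `CC(C)(C)[C:3]#[CH:8]`, is tert-butylacetylene: C3 and C8 are joined by a triple bond, C3 is bonded to the quaternary carbon of the tert-butyl group, and C8 is the terminal carbon.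

Two bonds form between the molecules: C6-C8 forms, joining the aryl-bearing carbon of the chain to the hydrogen-bearing carbon of the acetylene, and S9-C3 forms, joining the sulfur end of the chain to the carbon bearing the tert-butyl group. No bond breaks as drawn. The triple bonds C6-N7 and C8-C3 drop in bond order, and each pair of atoms stays bonded in the product.

The product, `CC(C)(C)[c:3]1[s:9][n:7][c:6](-c2cccc(F)c2)[cH:8]1`, is an isothiazole, a five-membered ring of one sulfur, one nitrogen and three carbon atoms. Around the ring the sequence runs S9, N7, C6, C8, C3 and back to S9. The meta-fluorophenyl group stays on C6, next to N7; the tert-butyl group stays on C3, next to S9; and the hydrogen stays on C8, between them.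

41 reactions that we have computed ourselves make up a card of this reaction's class: each, as drawn, a 1,3-dipolar cycloaddition of a nitrile sulfide to an alkyne, each with a path that joins its two ends; all of them are computed here along the path that bonds the substituted carbon of the alkyne to the sulfur end of the dipole, and pair a nitrile sulfide with a terminal alkyne; the same holds of this reaction, which is not one of them. Energies are electronic energies at ωB97M-V/def2-TZVP//B3LYP-D3(BJ)/def2-SVP in the gas phase; a barrier counts from the separated molecules. Eight of ten barriers of the card lie between 5.6 kcal/mol and 11.5 kcal/mol; the median, 8.4 kcal/mol, is the estimate for this reaction. The card's test on itself: each member is left out in turn and given the median of the others; the mean absolute error is 1.9 kcal/mol, and 44% of the estimates lie within two kcal/mol. Computed for this reaction itself, the barrier is 11.0 kcal/mol. Against the card's middle eight tenths this barrier lies inside the span. At 2.6 kcal/mol too low, the estimate's miss is larger than the card's mean error of 1.9 kcal/mol. At the saddle point, C6-C8 measures 2.16 Å to 2.36 Å in eight of ten of the card's reactions; the estimate, their median, is 2.24 Å, the calculated length 2.25 Å, 0.01 Å apart; S9-C3 measures 2.71 Å to 3.32 Å in eight of ten of the card's reactions; the estimate, their median, is 2.85 Å, the calculated length 2.94 Å, 0.09 Å apart. Of the two forming bonds, estimate and calculation have the same one as the longer: S9-C3. By how far its bonds have changed, this is an early transition state.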